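Bonds to make and break, by label, in `[CH3:5][OH:7].Fc1cc(F)cc(C[CH:3]=[O:6])c1>>[CH2:5]=[O:7].Fc1cc(F)cc(C[CH2:3][OH:6])c1`: H5-C3 and H7-O6 are the two to make, H5-C5 and O7-H7 the two to break. As drawn, from left to right, this step is an uncatalysed transfer of two hydrogens from an alcohol to a carbonyl group.

The alcohol is methanol, `[CH3:5][OH:7]`. Its carbon, C5, carries three hydrogens, H5 among them, and a single bond to O7, and O7 carries H7. The carbonyl partner is an aldehyde, `[O:6]=[CH:3]Cc1cc(F)cc(F)c1`. Its carbonyl carbon, C3, carries one hydrogen, a double bond to O6 and a methylene group, and that methylene group ties C3 to a six-membered benzene ring. The ring bears two fluorine atoms, both meta to the methylene group and meta to each other. As drawn, O6 has no hydrogen on it and C3 has just the one.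

Both hydrogens leave the alcohol: H5 passes from carbon C5 to carbon C3, H7 from oxygen O7 to oxygen O6. Each hydrogen goes from carbon to carbon or from oxygen to oxygen. C5-O7 rises to a double bond. C3-O6 drops to a single bond. The methylene group, the ring and its fluorine atoms stay as drawn, and the two other hydrogens on C5 stay on C5.

What comes out is formaldehyde, `[CH2:5]=[O:7]`, and the primary alcohol `[OH:6][CH2:3]Cc1cc(F)cc(F)c1`, in which C3 now bears two hydrogens and O6 bears the former H7 as a hydroxyl group.

Counted from the separated molecules: electronic energies, gas phase, geometries from B3LYP-D3(BJ)/def2-SVP throughout. Between M06-2X/def2-TZVP and ωB97M-V/def2-TZVP this step's barrier moves by +1.6 kcal/mol: from 27.6 kcal/mol to 29.2 kcal/mol. Its class, 92 steps computed alike, has a median of +1.3 kcal/mol for that change, with eight of ten from +0.9 kcal/mol to +1.6 kcal/mol: this step lies at the upper edge of that span. In eight of ten or more of these steps the class's median, added to the barrier at M06-2X/def2-TZVP, gave the barrier at ωB97M-V/def2-TZVP to within 0.4 kcal/mol: on a next step of the class computed alike allow for that much. On this step itself 27.6 kcal/mol with the median added gives 28.9 kcal/mol, 0.3 kcal/mol from the 29.2 kcal/mol at ωB97M-V/def2-TZVP: within that allowance; without the median added the miss is 1.6 kcal/mol; this step is one of the 92 steps counted.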